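How high is the barrier of this step, and what margin do I keep on a further step of its class?

Let us begin with the drawing and the groups at the reacting atoms: `COC(=O)[c:3]1[n:5][n:7][cH:10][n:9][n:11]1.Br[C:2]#[CH:6]>>COC(=O)[C@:3]12[N:5]=[N:7][C@H:10]([N:9]=[N:11]1)[C:2](Br)=[CH:6]2`. The step drawn here, read from left to right, is a Diels-Alder reaction of an azine with an alkyne. The azine is a six-membered ring of two carbons and four nitrogens, and two nitrogens separate C3 from C10 on each side. C3 carries the methyl ester group, and C10 carries a hydrogen. In the alkyne, C2 carries the bromine and C6 carries a hydrogen. Two bonds form: C3-C6 joins the ester-bearing ring carbon to the hydrogen end of the alkyne, and C10-C2 joins the other ring carbon to the bromine end. C6-C2 drops to a double bond. In the ring, C3-N5, C3-N11, N7-C10 and N9-C10 drop to single bonds, while N5-N7 and N11-N9 rise to double bonds. What is new in the product is a bicyclic skeleton: C3 and C10 are bridgeheads linked by three bridges of two atoms each, two of nitrogen and one of carbon. Each bridgehead now bears four single bonds.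

Measured from the separated molecules, the two barriers share one level, B3LYP-D3(BJ)/def2-SVP in the gas phase, which also gave geometries and harmonic frequencies; in this class two molecules meet at the saddle point. To the electronic barrier is added the change in zero-point energy, the energy that a molecule's vibrations keep even at absolute zero. This step has an electronic barrier of 11.8 kcal/mol; with zero-point energy it stands at 12.6 kcal/mol: a correction of +0.8 kcal/mol. Counted over 182 of the class's steps, the correction has a median of +1.1 kcal/mol; the middle four fifths reach from +0.8 kcal/mol to +1.5 kcal/mol; the step told here lies at the lower end of that range. Add 1.1 kcal/mol to a further step's electronic barrier to estimate its barrier with zero-point energy; of the class's counted steps at least four in five lay within the margin, 0.4 kcal/mol. Applied here the rule yields 12.9 kcal/mol, the calculation 12.6 kcal/mol; that leaves 0.3 kcal/mol, which is inside the margin.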